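Bonds to make in `[CH2:2]=[S+:8][O-:4].C[C:3]#[CH:5]>>C[C:3]1=[CH:5][O:4][S:8][CH2:2]1`: C2-C3 and O4-C5, and nothing breaks outright. The step drawn here, read from left to right, is a 1,3-dipolar cycloaddition of a sulfine (a thiocarbonyl oxide) to an alkyne. On the left, `[CH2:2]=[S+:8][O-:4]` is the sulfine: a methylene carbon, C2, double-bonded to S8, with O4 on S8, a formal plus charge on S8 and a formal minus charge on O4. Its partner `[CH:5]#[C:3]C` is propyne: C3 carries the methyl group, C5 is the terminal carbon with one hydrogen, and the two are triple-bonded. On the right, `C[C:3]1=[CH:5][O:4][S:8][CH2:2]1` is a neutral ring of five atoms, running C3, C5, O4, S8, C2 and back to C3. The methylene carbon C2 pairs with the methyl-bearing C3, and O4 pairs with the hydrogen-bearing C5. C2-S8 drops to a single bond. C3-C5 drops to a double bond. One set of geometries, optimised at B3LYP-D3(BJ)/def2-SVP, serves both levels; a reaction energy is the difference between the separate, relaxed molecules of the two sides; the energies are electronic, in the gas phase. The reaction energy of this step is -63.5 kcal/mol at B3LYP-D3(BJ)/def2-SVP, -50.1 kcal/mol at ωB97M-V/def2-TZVP, a shift of +13.4 kcal/mol. Within the class, over 679 counted steps, the shift has a median of +11.6 kcal/mol, eight of ten from +9.0 kcal/mol to +13.7 kcal/mol; among those counted, this step lies inside that span. With a further step of this class in hand, the class's rule gives its reaction energy at ωB97M-V/def2-TZVP as the one at B3LYP-D3(BJ)/def2-SVP plus 11.6 kcal/mol, allowing 2.6 kcal/mol, as far as that span reaches from the median; what the margin covers is the shift's spread among the counted steps, not the error of either level. This step by the rule: -63.5 kcal/mol plus 11.6 kcal/mol comes to -51.9 kcal/mol; at ωB97M-V/def2-TZVP the calculation gives -50.1 kcal/mol, 1.8 kcal/mol away, inside the margin.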